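The two reactions share one alkyne, `[CH:5]#[C:4]c1ccoc1`, whose C4 bears a furan ring and whose C5 bears hydrogen. The methylsulfonyl member is drawn as `CS(=O)(=O)[N:8]=[N+:9]=[N-:7].c1cc([C:4]#[CH:5])co1>>CS(=O)(=O)[n:8]1[n:9][n:7][cH:5][c:4]1-c1ccoc1`. The methoxymethyl member starts from the azide `COC[N:8]=[N+:9]=[N-:7]` and ends in `COC[n:8]1[n:9][n:7][cH:5][c:4]1-c1ccoc1`. In both, N8-C4 and N7-C5 form in the same step, and N8 is the atom that carries the varied group. The sulfur of the methylsulfonyl group and the methylene carbon of the methoxymethyl group are each bonded straight to N8. The one change therefore sits on an atom that gains a bond, while N7 stands at the far end of the azide, with N9 between it and N8.

From these structures one would expect the furan ring to donate into the alkyne, and the barrier would then depend chiefly on how low the empty orbital of the azide lay. The forecaster expected the methylsulfonyl group to pull density out of the azide and to lower that orbital. A methoxymethyl group should act at most as a weak withdrawing group by induction, leaving an ordinary alkyl azide. The forecaster concluded that the methylsulfonyl member would have the lower barrier and that a stated gap would separate the two members.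

Energies are given in electronic energy at ωB97M-V/def2-TZVP//B3LYP-D3(BJ)/def2-SVP in the gas phase and a barrier is counted from the separated molecules, unless something else is named. Concerning the order of the two barriers, the blind forecast that the methylsulfonyl member would have the lower barrier does not hold: the barrier in electronic energy above the separated molecules at ωB97M-V/def2-TZVP//B3LYP-D3(BJ)/def2-SVP in the gas phase for the methoxymethyl member, 18.4 kcal/mol, is lower than that for the methylsulfonyl member, 20.8 kcal/mol. The blind forecast of 3.0 kcal/mol for the gap by which the methylsulfonyl member would lie below the other, both barriers taken in electronic energy above the separated molecules at ωB97M-V/def2-TZVP//B3LYP-D3(BJ)/def2-SVP in the gas phase, came out 5.4 kcal/mol too large. The barrier in electronic energy above the separated molecules at ωB97M-V/def2-TZVP//B3LYP-D3(BJ)/def2-SVP in the gas phase of the methoxymethyl member lies 2.4 kcal/mol below that of the methylsulfonyl member.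

What the varied group does at each transition state is the next question. The bond orders are of Wiberg's kind, in the IAO basis and the charges are IAO charges, at B3LYP-D3(BJ)/def2-SVP. The transition state is early in both members, and the two members are about the same in the mean share of their change in bond order that the two forming bonds have made and the charge on C5, all at the transition state. Beyond these shared readings, the atom to inspect next is N8, which bears the varied group and which closes onto C4. At this atom, the charge on N8 at the transition state of the methylsulfonyl member, -0.48 e, is more negative than that at the transition state of the methoxymethyl member, -0.24 e. The partner of N8 in that new bond is C4. There, the charge on C4 at the transition state of the methoxymethyl member, -0.01 e, is more negative than that at the transition state of the methylsulfonyl member, 0.02 e. The other new bond is N7-C5, and its azide end lies two bonds from N8. At N7, the charge on N7 at the transition state of the methoxymethyl member, -0.15 e, is more negative than that at the transition state of the methylsulfonyl member, -0.11 e.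

How evenly do N8-C4 and N7-C5 advance within each transition state? The synchronicity at the transition state of the methylsulfonyl member, 0.77, is smaller than that at the transition state of the methoxymethyl member, 0.90. Bond by bond, at the transition state of the methoxymethyl member, N7-C5 and N8-C4 are about equally far along.

Where the step ends is a separate matter, read from the two ring products. The reaction energy in electronic energy between the separate, relaxed molecules of the two sides at ωB97M-V/def2-TZVP//B3LYP-D3(BJ)/def2-SVP in the gas phase for the methoxymethyl member, -75.6 kcal/mol, is lower than that for the methylsulfonyl member, -64.0 kcal/mol. The barriers can also be read at the level of the geometries. The barrier in electronic energy above the separated molecules at B3LYP-D3(BJ)/def2-SVP in the gas phase for the methylsulfonyl member, 13.0 kcal/mol, and that for the methoxymethyl member, 12.7 kcal/mol, are about the same.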